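`C[C:5](C)=[N+:7]=[N-:8].C[C:2]#[C:4]c1ccccn1`

I have to make two new bonds, C5-C2 and N8-C4, and the reaction as drawn is `C[C:5](C)=[N+:7]=[N-:8].C[C:2]#[C:4]c1ccccn1>>C[C:5]1(C)[N:7]=[N:8][C:4](c2ccccn2)=[C:2]1C`. No bond breaks as drawn. C5-N7 drops to a single bond. C2-C4 is a triple bond in `CC#Cc1ccccn1` and a double bond in `CC1=C(c2ccccn2)N=NC1(C)C`.

I read the partners next. In `C[C:5](C)=[N+:7]=[N-:8]`, C5 carries two methyl groups and is double-bonded to N7. N7 has the positive formal charge and N8 the negative one. In `C[C:2]#[C:4]c1ccccn1`, C2 carries a methyl group and C4 carries the pyridine ring. Ring carbon to C4, that is the link.

Now the product, `C[C:5]1(C)[N:7]=[N:8][C:4](c2ccccn2)=[C:2]1C`. The new ring has five atoms: C5, N7, N8, C4 and C2. N7 and N8 are joined by a double bond as drawn, and the formal charges are gone. C5 keeps both methyl groups. C2 keeps its methyl group, and C4 keeps the pyridine ring. The drawing is clear, and I commit to it.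

As drawn, from left to right, this step is a 1,3-dipolar cycloaddition of a diazo compound to an alkyne.

Two things are open for me: where the transition state lies, and how the two new bonds share the work. I fix my terms now. Energies are given in electronic energy at B3LYP-D3(BJ)/def2-SVP in the gas phase and a barrier is counted from the complex of the two partners, unless something else is named. Also, by bond order is meant the Wiberg bond order in the IAO basis.

I start the walk at C5 and C2, and at N8 and C4. The point at 1% of the stretch of the path in which the bonds change has an electronic energy at B3LYP-D3(BJ)/def2-SVP in the gas phase of 12.2 kcal/mol above the complex of the two partners, with 2.64 Å for C5-C2 (bond order 0.07), 2.67 Å for N8-C4 (0.05).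

Where does the transition state lie? The transition state is reached at 30% of the stretch of the path in which the bonds change.

How far have the two forming bonds come there? The two forming bonds have made 24% of their change in bond order at the transition state, on average: by that measure (under 40% early, over 60% late) it is early; where it lies on the way, in per cent of the stretch, is another measure.

How high is the climb? The calculation gives a barrier that comes to 18.4 kcal/mol in electronic energy above the complex of the two partners at B3LYP-D3(BJ)/def2-SVP in the gas phase. Beside it stands a barrier that comes to 18.8 kcal/mol in electronic energy above the complex of the two partners at ωB97M-V/def2-TZVP//B3LYP-D3(BJ)/def2-SVP in the gas phase.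

Do the two new bonds change together or one after the other? Along the path C5-C2 changes before N8-C4. I want this in figures for each bond. C5-C2 has made half of its change by 42% of the stretch of the path in which the bonds change, and N8-C4 has made half of its change by 60% of that stretch. I also note the form of the profile. The path has a single stage.

I turn once more to C5 and C2, and to N8 and C4. The point at 99% of the stretch of the path in which the bonds change has an electronic energy at B3LYP-D3(BJ)/def2-SVP in the gas phase of 32.8 kcal/mol below the complex of the two partners, with 1.55 Å for C5-C2 (bond order 0.96), 1.54 Å for N8-C4 (0.99).

From the point at 99% of that stretch the energy has 19.9 kcal/mol yet to fall to the minimum at the product end of the path. The step comes out with a -52.7 kcal/mol reaction energy in electronic energy between the minima at the two ends of the path at B3LYP-D3(BJ)/def2-SVP in the gas phase.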